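Can you walk me through what the bonds do when this small ring opens?

Gladly. Let us begin at the reactant end of the path, where every bond stands as drawn on the left of this reaction: `C1CC1[C@H:5]1[CH:2]=[N:8][CH2:4]1>>C1CC1/[CH:5]=[CH:2]/[N:8]=[CH2:4]`. The left side holds a four-membered ring of three carbons and one nitrogen. Go round it atom by atom: C2 carries a double bond to N8, N8 has a single bond to C4, C4 has a single bond to C5, and C5 is joined back to C2. The cyclopropyl group stands on C5. C2 and C5 each carry one hydrogen, and C4 carries two. On the right the ring is gone, and an open chain runs from the cyclopropyl group through C5, C2 and N8 to C4.

Now compare the two drawings bond by bond. C5-C4 breaks. C5-C2 rises to a double bond. N8-C4 rises to a double bond. C2-N8 drops to a single bond. Nothing in the cyclopropyl group changes in the drawing.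

The step drawn here, read from left to right, is a four-electron ring opening of a 1-azetine.

Two conventions come next, and then we can walk the path. Unless something else is named, an energy here is an electronic energy at B3LYP-D3(BJ)/def2-SVP in the gas phase, and a barrier is counted from the minimum at the reactant end of the path. Bond orders are Wiberg bond orders in the IAO basis.

Take C5-C4 as the bond to watch, the one that breaks. At 3% of the stretch of the path in which the bonds change the electronic energy at B3LYP-D3(BJ)/def2-SVP in the gas phase is 13.1 kcal/mol above the minimum at the reactant end of the path, with C5-C4 at 1.74 Å (bond order 0.92).

Where does the transition state lie? The transition state comes at 44% of the stretch of the path in which the bonds change, and judged by how far the bond changes have come, the transition state is central.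

How high does it stand? The calculation gives a 30.4 kcal/mol barrier in electronic energy above the minimum at the reactant end of the path at B3LYP-D3(BJ)/def2-SVP in the gas phase. Beside it stands a 33.8 kcal/mol barrier in electronic energy above the minimum at the reactant end of the path at ωB97M-V/def2-TZVP//B3LYP-D3(BJ)/def2-SVP in the gas phase.

How many stages does the path have? The path runs in one stage.

At what point of the stretch does C5-C4 reach the middle of its change? C5-C4 reaches half of its change at 48% of the stretch of the path in which the bonds change.

Now look at C5 and C4 once more, near the close of the stretch. At 99% of the stretch of the path in which the bonds change the electronic energy at B3LYP-D3(BJ)/def2-SVP in the gas phase is 8.4 kcal/mol above the minimum at the reactant end of the path, with C5-C4 at 2.52 Å (bond order 0.12).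

At 99% of that stretch the path is not yet at its end: the energy there lies 16.9 kcal/mol above the minimum at the product end of the path. The whole step comes out with a reaction energy of -8.5 kcal/mol in electronic energy between the minima at the two ends of the path at B3LYP-D3(BJ)/def2-SVP in the gas phase.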